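`C/[N+:3]([CH2-:2])=[CH:7]/[C:6](C)=O.C/[CH:4]=[CH:9]\CC#N`

Both dipoles in this case carry a methyl group on the central nitrogen N3, a bare methylene end at C2, and one further group at the other end, C7. They meet the same alkene, which bears a methyl group on C4 and a cyanomethyl group on C9. The acetyl member is drawn as `C/[N+:3]([CH2-:2])=[CH:7]/[C:6](C)=O.C/[CH:4]=[CH:9]\CC#N>>C[N:3]1[CH2:2][C@@H:4](C)[C@@H:9](CC#N)[C@H:7]1[C:6](C)=O`. The ethyl member pairs the dipole `[CH2-:2]/[N+:3](C)=[CH:7]\CC` with the same alkene, `C/[CH:4]=[CH:9]\CC#N`. In both reactions C7-C9 and C2-C4 form. The drawn product is a ring of five atoms with one nitrogen.

The one change sits on C7: an acetyl group in one member and an ethyl group in the other. C7 is itself an atom that gains a bond, and in the acetyl member the carbonyl carbon C6 stands directly on it.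

The forecaster reasoned that this alkene had no activating group to offer and that the reactivity of the dipole would govern the rate. The forecaster expected the ethyl dipole to be high in energy and eager to react, with a barrier that should be low. The forecaster reasoned that the acetyl carbonyl would spread negative charge onto oxygen, which would stabilize the dipole and weaken its main orbital interaction with the alkene. The forecaster concluded that the acetyl member would have the higher barrier, and it guessed a size for the gap between the two.

Unless the sentence names something else, read every energy as electronic energy at ωB97M-V/def2-TZVP on geometries from B3LYP-D3(BJ)/def2-SVP in the gas phase and every barrier as measured from the separated molecules. The blind forecast that the ethyl member would have the lower barrier holds: the barrier in electronic energy above the separated molecules at ωB97M-V/def2-TZVP//B3LYP-D3(BJ)/def2-SVP in the gas phase for the ethyl member, -0.2 kcal/mol, is lower than that for the acetyl member, 3.3 kcal/mol. As to the size of the gap, the blind forecast of 3.0 kcal/mol for the gap by which the ethyl member would lie below the other, both barriers taken in electronic energy above the separated molecules at ωB97M-V/def2-TZVP//B3LYP-D3(BJ)/def2-SVP in the gas phase, came out 0.5 kcal/mol too small, which counts as a hit. With the ethyl group on C7 in place of the acetyl group, the barrier in electronic energy above the separated molecules at ωB97M-V/def2-TZVP//B3LYP-D3(BJ)/def2-SVP in the gas phase of the ethyl member lies 3.5 kcal/mol below that of the acetyl member. Beside this, the barrier in electronic energy above the separated molecules at B3LYP-D3(BJ)/def2-SVP in the gas phase for the acetyl member, -1.9 kcal/mol, is higher than that for the ethyl member, -3.8 kcal/mol.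

What differs at the two transition states? Charges are IAO charges and bond orders are Wiberg bond orders in the IAO basis, at B3LYP-D3(BJ)/def2-SVP. C7-C9 is the bond that forms at the substituted carbon, and C2-C4 is its counterpart at the methylene end. At the transition state of the acetyl member, C7-C9 is less advanced than C2-C4. Turning to the other dipole, at the transition state of the ethyl member, C2-C4 and C7-C9 are about equally far along. The evenness of the two bonds is expressed as a synchronicity, and the synchronicity at the transition state of the acetyl member, 0.69, is smaller than that at the transition state of the ethyl member, 0.95. On the progress of the pair, the mean share of their change in bond order that the two forming bonds have made at the transition state of the ethyl member, 24%, is smaller than that at the transition state of the acetyl member, 33%. The transition state is early in both members. At the far side of the step, where the ring stands closed, the reaction energy in electronic energy between the separate, relaxed molecules of the two sides at ωB97M-V/def2-TZVP//B3LYP-D3(BJ)/def2-SVP in the gas phase for the ethyl member, -70.8 kcal/mol, is lower than that for the acetyl member, -57.0 kcal/mol.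

Four carbons take part in the two new bonds, and the members can be set side by side at each. At the substituted end of the dipole, the charge on C7 at the transition state of the acetyl member, -0.19 e, is more negative than that at the transition state of the ethyl member, -0.13 e. C9, the carbon that meets C7, comes next: the charge on C9 at the transition state of the acetyl member, -0.15 e, is more positive than that at the transition state of the ethyl member, -0.19 e. On the alkene's other carbon, the charge on C4 at the transition state of the acetyl member, -0.13 e, and that at the transition state of the ethyl member, -0.15 e, are about the same. The methylene end remains, and there the charge on C2 at the transition state of the ethyl member, -0.31 e, is more negative than that at the transition state of the acetyl member, -0.18 e.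

Does the charge on C2 at the transition state go along with the barrier?

In this pair the lower barrier in electronic energy above the separated molecules at ωB97M-V/def2-TZVP//B3LYP-D3(BJ)/def2-SVP in the gas phase goes with the more negative charge on C2 at the transition state.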